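The question is how high the barrier of the step `c1ccc([N+:5](=[CH2:7])[O-:1])cc1.C1CC1[CH:6]=[CH2:9]>>c1ccc([N:5]2[CH2:7][CH2:9][C@@H:6](C3CC3)[O:1]2)cc1` stands and what its transition state looks like.

The forecaster thought of the nitrone carbon C7, its nitrogen N5 and its oxygen O1 as a three-atom dipole that should add across the terminal alkene. As drawn, from left to right, this step is a 1,3-dipolar cycloaddition of a nitrone to an alkene. Partner A is `[CH2:7]=[N+:5]([O-:1])c1ccccc1`, which bears O1, N5 and C7, and partner B is `[CH2:9]=[CH:6]C1CC1`, which bears C6 and C9.

The drawing can be read atom by atom. In partner A, N5 carries the phenyl ring and a formal positive charge. It is double-bonded to C7 and single-bonded to O1, and O1 carries a formal negative charge. In partner B, C6 carries the cyclopropyl ring and one hydrogen, and it is double-bonded to the terminal carbon C9. Both C7 and C9 are methylene carbons. On the right of the reaction, C7-C9 and O1-C6 are new bonds, C7-N5 drops to a single bond and C9-C6 drops to a single bond. The ring of the product holds O1, N5, C7, C9 and C6, five atoms in all, with the phenyl ring on N5 and the cyclopropyl ring on C6. Both formal charges are gone from the drawn product.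

The drawing gives atoms and bonds, and the rest has to be reasoned. The forecaster reasoned that the alkene was only weakly activated as an alkyl-substituted terminal olefin. It argued that the phenyl on nitrogen would delocalize the dipole. It expected a barrier above those of electron-poor dipolarophiles. The forecaster assumed that the bond between the two methylene ends C7 and C9 would be the shorter one at the transition state. It reasoned that O1-C6 would be the longer one because it would form at the more substituted alkene carbon C6. It concluded that the transition state should be early, given the long forming bonds and the exothermic ring closure.

Now to the calculation. The reacting atoms form a ring of five atoms at the transition state, on the endo path. This saddle point has a single imaginary frequency of 374i cm-1.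

How long are the forming bonds there? Between the two carbon ends the optimised structure has C7-C9 at 2.17 Å at the transition state. The forecast of 2.18 Å for C7-C9 proved 0.01 Å too long, which counts as a hit. At the oxygen end the same structure shows O1-C6 at 2.29 Å. The forecast of 2.35 Å for O1-C6 proved 0.06 Å too long, which counts as a hit. The closed ring of the product has C7-C9 at 1.53 Å at the product end of the path and O1-C6 at 1.46 Å. C7-C9 makes up 72% of the stretching of the two forming bonds in the imaginary mode, and O1-C6 makes up 28% of the stretching of the two forming bonds in the imaginary mode.

For the electrons shared in these bonds, by bond order is meant the Wiberg bond order in the IAO basis, by charge the IAO charge, at B3LYP-D3(BJ)/def2-SVP. Across the two gaps the saddle point has a C7-C9 bond order of 0.39 at the transition state and an O1-C6 bond order of 0.26. Inside the two partners it has a C7-N5 bond order of 1.35, a C9-C6 bond order of 1.54 and an N5-O1 bond order of 1.22. How far have the new bonds come? C7-C9 stands at 39% of its change in bond order, and O1-C6 stands at 28% of its change in bond order. The two forming bonds have made 34% of their change in bond order on average, with a synchronicity of 0.84 at the transition state. The blind forecast that the transition state would be early holds: this is an early transition state. Along the path the bonds change in one stage.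

Where does the charge stand at this point? Partner A has taken up 0.05 e of charge at the transition state, and partner B has given up 0.05 e of charge at the transition state. Atom by atom, the carbon end of partner A carries -0.27 e on C7 at the reactant end of the path and -0.18 e on C7 at the transition state. Its oxygen end carries -0.50 e on O1 at the reactant end of the path and -0.47 e on O1 at the transition state. On partner B, the terminal carbon carries -0.32 e on C9 at the reactant end of the path and -0.32 e on C9 at the transition state. The carbon with the cyclopropyl ring carries -0.11 e on C6 at the reactant end of the path and -0.07 e on C6 at the transition state.

The frontier orbitals belong beside these charges. Partner A has the HOMO of partner A at -6.2 eV at B3LYP-D3(BJ)/def2-SVP and the LUMO of partner A at -1.6 eV at B3LYP-D3(BJ)/def2-SVP. Partner B has the HOMO of partner B at -6.6 eV at B3LYP-D3(BJ)/def2-SVP and the LUMO of partner B at 0.4 eV at B3LYP-D3(BJ)/def2-SVP. The gap from the HOMO of partner B to the LUMO of partner A at B3LYP-D3(BJ)/def2-SVP, 5.0 eV, is smaller than the gap from the HOMO of partner A to the LUMO of partner B at B3LYP-D3(BJ)/def2-SVP, 6.5 eV.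

What remains is the energy, and the level is ωB97M-V/def2-TZVP//B3LYP-D3(BJ)/def2-SVP in the gas phase, the energies are given in electronic energy with zero-point energy and a barrier is counted from the complex of the two partners, unless something else is named. The whole ring closure comes with a -30.3 kcal/mol reaction energy in electronic energy with zero-point energy between the minima at the two ends of the path at ωB97M-V/def2-TZVP//B3LYP-D3(BJ)/def2-SVP in the gas phase. What does the climb to the saddle point consist of? The 10.4 kcal/mol of electronic energy to distort partner A, the 6.8 kcal/mol of electronic energy to distort partner B and the electronic interaction energy of -13.5 kcal/mol between them add up to the barrier of 3.7 kcal/mol in electronic energy above the separated molecules at B3LYP-D3(BJ)/def2-SVP in the gas phase. Of the two partners, the electronic distortion energy of partner B at B3LYP-D3(BJ)/def2-SVP in the gas phase, 6.8 kcal/mol, is smaller than that of partner A, 10.4 kcal/mol. The step as posed in the question faces a 16.2 kcal/mol barrier in electronic energy with zero-point energy above the complex of the two partners at ωB97M-V/def2-TZVP//B3LYP-D3(BJ)/def2-SVP in the gas phase. The blind forecast of 17.5 kcal/mol for the barrier in electronic energy with zero-point energy above the complex of the two partners at ωB97M-V/def2-TZVP//B3LYP-D3(BJ)/def2-SVP in the gas phase proved 1.3 kcal/mol too high, which counts as a hit.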